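I start with what is drawn. The reaction is `C1C[C:3](=[O+:4][O-:1])C1.Fc1cc(F)cc(C[OH:9])c1>>Fc1cc(F)cc(C[O:9][C:3]2([O:4][OH:1])CCC2)c1`. One molecule holds a ring of four carbon atoms. C3 is a member of that ring. It carries O4 by a double bond, and a ring methylene group stands on each side of it. O4 has a formal plus charge. O1 sits on O4 and has a formal minus charge. So the reacting part of this molecule is the chain C3, O4, O1. The other molecule is an alcohol. O9 carries H9 and sits on a methylene group. That methylene group sits on a benzene ring with two fluorine atoms.

As drawn, from left to right, this step is an addition of the O-H bond of a single water or alcohol molecule across a carbonyl oxide, computed in the gas phase.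

Now the bookkeeping. I compare the two sides atom by atom. On the right, C3 carries O9 and O4. O1 carries the former H9. O9 has lost H9. So C3-O9 forms, O1-H9 forms and O9-H9 breaks. C3-O4 drops to a single bond. O4 and O1 stay joined on the right. The carbon ring stays whole, and so do the benzene ring and its fluorine atoms. That settles the drawing.

Now I want the path itself, and I fix my terms for it. What follows is electronic energy at B3LYP-D3(BJ)/def2-SVP in the gas phase, with each barrier counted from the complex of the two partners, wherever nothing else is named. By bond order is meant the Wiberg bond order in the IAO basis.

Where does the transition state lie? 29% of the stretch of the path in which the bonds change lies before the transition state. At the transition state the three forming and breaking bonds stand, on average, at 27% of their change in bond order; under 40% counts as early and over 60% as late, so it is early; the per cent of the stretch measures something else, the place on the way.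

I stay at that place and read the atoms: C3 and O9, O1 and H9, O9 and H9. At 29% of the stretch of the path in which the bonds change, the electronic energy at B3LYP-D3(BJ)/def2-SVP in the gas phase is 9.4 kcal/mol above the complex of the two partners, with C3-O9 at 2.09 Å (bond order 0.28), O1-H9 at 1.37 Å (0.33), O9-H9 at 1.11 Å (0.55).

How high is the barrier? The calculation gives a barrier of 9.4 kcal/mol in electronic energy above the complex of the two partners at B3LYP-D3(BJ)/def2-SVP in the gas phase. Beside it stands a barrier of 9.3 kcal/mol in electronic energy above the complex of the two partners at ωB97M-V/def2-TZVP//B3LYP-D3(BJ)/def2-SVP in the gas phase.

Next, the two bonds at H9. Do O1-H9 and O9-H9 change together or one after the other? Along the path O1-H9 and O9-H9 change together. And how do these two stand at the transition state? At the transition state, O1-H9 and O9-H9 are about equally far along.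

Where along the stretch is each of the three bonds midway through its change? O1-H9 is half changed at 36% of the stretch of the path in which the bonds change; O9-H9 is half changed at 37% of that stretch; C3-O9 is half changed at 43% of that stretch.

I note the shape of the whole. The path runs in one stage.

Then I read the same labels again: C3-O9, O1-H9, O9-H9. At 77% of the stretch of the path in which the bonds change, the electronic energy at B3LYP-D3(BJ)/def2-SVP in the gas phase is 14.5 kcal/mol below the complex of the two partners, with C3-O9 at 1.64 Å (bond order 0.77), O1-H9 at 0.99 Å (0.75), O9-H9 at 1.66 Å (0.12). From the point at 77% of that stretch the energy has 12.8 kcal/mol yet to fall to the minimum at the product end of the path. For the whole step I write down a -27.3 kcal/mol reaction energy in electronic energy between the minima at the two ends of the path at B3LYP-D3(BJ)/def2-SVP in the gas phase.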